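Which bonds have to be made and broken, and between which named atoms, in `C1[C:6](=[O:5])[CH2:2][CH:1]1[OH:4]>>C([C:6]([OH:5])=[CH2:2])[CH:1]=[O:4]`? A class here gathers steps in which the same bonds change; in this step a hydrogen-oxygen bond forms, a carbon-carbon bond breaks, a hydrogen-oxygen bond breaks, a carbon-carbon single bond becomes a double bond, a carbon-oxygen single bond becomes a double bond and a carbon-oxygen double bond becomes a single bond; its fellow members are steps that start from one molecule, from two public data sets, recomputed here. Membership goes by the changing bonds and by which of them share an atom, not by what else the molecule bears; the largest member has 10 non-hydrogen atoms.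

O5-H4 has to be made; O4-H4 and C1-C2 have to be broken. The reactant is a neutral cyclobutanone: its four-membered ring holds the carbonyl carbon C6, the methylene carbon C2, the carbinol carbon C1 and one further methylene carbon that carries no label. C6 bears the carbonyl oxygen O5 and is bonded to C2 and to the unlabelled carbon. C2 bears two hydrogens and is bonded to C6 and C1. C1 bears one hydrogen and the hydroxyl oxygen O4, and is bonded to C2 and to the unlabelled carbon. The hydrogen H4 of the new O5-H4 bond is the hydroxyl hydrogen on O4 of the same molecule. At the saddle point H4, O4, C1, C2, C6 and O5 make up a ring of six atoms. The product is an open chain in which C6-C2 rises to a double bond, C6-O5 drops to a single bond and O4-C1 rises to a double bond: C6 now bears the enol hydroxyl group, C2 is a methylene end, and C1 is an aldehyde carbon bearing O4 and one hydrogen, linked to C6 through the unlabelled carbon.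

One level throughout, B3LYP-D3(BJ)/def2-SVP, geometries and harmonic frequencies included; 298.15 K, an ideal gas at 1 atm; in this class one molecule passes through the saddle point; each barrier is taken from the minimum at the reactant end of the path. Three terms lead from the electronic barrier to the free energy of activation: zero-point energy, thermal enthalpy, and minus the temperature times the entropy, each as a change. In free energy the barrier of this step reads 31.6 kcal/mol, in electronic energy 31.9 kcal/mol: they differ by the correction, -0.3 kcal/mol. -3.6 kcal/mol is the median correction over 31 of the class's steps, and -4.3 kcal/mol to -1.4 kcal/mol holds four in five of them; the step told here lies over that range. With only the electronic barrier of a further step in hand: take off 3.6 kcal/mol, keep 2.2 kcal/mol as margin; at least four of five counted steps lay inside. 31.9 kcal/mol less 3.6 kcal/mol leaves 28.3 kcal/mol; computed: 31.6 kcal/mol; the gap, 3.3 kcal/mol, lies outside the margin.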